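Follow the reaction `FC(F)[C:1]#[N+:9][N-:6]c1ccccc1.CN(C)[C:5]#[N:8]>>CN(C)[c:5]1[n:6](-c2ccccc2)[n:9][c:1](C(F)F)[n:8]1` from the reactant end to the product end: where does the transition state lie, and in what order do the bonds change?

Two bonds have to be made, C1-N8 and N6-C5; no pair of atoms bonded in the reactants comes apart in the product. In `FC(F)[C:1]#[N+:9][N-:6]c1ccccc1`, C1 carries the difluoromethyl group and is triply bonded to N9. N9 bears the formal positive charge and is joined to N6, and N6 bears the formal negative charge and the phenyl group. In `CN(C)[C:5]#[N:8]`, C5 carries the dimethylamino group and is triply bonded to N8. So C1 has to reach N8 of the second molecule, and N6 has to reach C5. The ring that closes in `CN(C)[c:5]1[n:6](-c2ccccc2)[n:9][c:1](C(F)F)[n:8]1` has five atoms and runs C5, N6, N9, C1, N8 and back to C5. The phenyl group stays on N6, the difluoromethyl group on C1 and the dimethylamino group on C5.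

As drawn, from left to right, this step is a 1,3-dipolar cycloaddition of a nitrile imine to a cyano group.

Two conventions are needed to go along the path. The level is B3LYP-D3(BJ)/def2-SVP in the gas phase, the energies are given in electronic energy and a barrier is counted from the complex of the two partners, unless something else is named. By bond order is meant the Wiberg bond order in the IAO basis, by charge the IAO charge.

Where on the path does the transition state lie? The transition state is reached at 15% of the stretch of the path in which the bonds change. In the calculation the bonds to look at there are C1-N8 and N6-C5: once 15% of the stretch of the path in which the bonds change lies behind, the electronic energy at B3LYP-D3(BJ)/def2-SVP in the gas phase has come to 12.0 kcal/mol above the complex of the two partners; C1-N8 measures 1.97 Å (bond order 0.34), N6-C5 measures 2.79 Å (0.07). For this saddle point the calculation arrives at a 12.0 kcal/mol barrier in electronic energy above the complex of the two partners at B3LYP-D3(BJ)/def2-SVP in the gas phase. A second level of theory gives a 12.6 kcal/mol barrier in electronic energy above the complex of the two partners at ωB97M-V/def2-TZVP//B3LYP-D3(BJ)/def2-SVP in the gas phase.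

Which of the two new bonds stands further along at the saddle point? At the transition state, C1-N8 is further along than N6-C5. How far have the two forming bonds come there? Early or late is judged here by the bond orders: on average the two forming bonds have come 16% of their way at the transition state (early under 40%, late over 60%), which makes it early; the place on the way, in per cent of the stretch, is a second measure.

Then take C1-N8 and N6-C5 once more: once 50% of the stretch of the path in which the bonds change lies behind, the electronic energy at B3LYP-D3(BJ)/def2-SVP in the gas phase has come to 10.1 kcal/mol below the complex of the two partners; C1-N8 measures 1.38 Å (bond order 1.12), N6-C5 measures 2.44 Å (0.25). At 50% of that stretch the path is not yet at its end: the energy there lies 59.9 kcal/mol above the minimum at the product end of the path. The calculation gives a -70.0 kcal/mol reaction energy in electronic energy between the minima at the two ends of the path at B3LYP-D3(BJ)/def2-SVP in the gas phase.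

The path runs in two stages through a single transition state, with no minimum between them. Do C1-N8 and N6-C5 change together or one after the other? Along the path C1-N8 changes before N6-C5. C1-N8 is half changed at 25% of the stretch of the path in which the bonds change, and N6-C5 is half changed at 77% of that stretch.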